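`C[CH:4](C)[S:3][S@@:1](c1c(F)c(F)c(F)c(F)c1F)=[O:6]`

Both reactions start from the same skeleton: C4, with two methyl groups and H4, is bonded to S3, S3 is bonded to S1, and S1 carries a double bond to O6 and an aryl ring. The step as drawn for one member is `C[CH:4](C)[S:3][S@@:1](c1c(F)c(F)c(F)c(F)c1F)=[O:6]>>C[C:4](C)=[S:3].Fc1c(F)c(F)c([S:1][OH:6])c(F)c1F`. H4-C4 breaks, H4-O6 forms and S3-S1 breaks. C4-S3 rises to a double bond and S1-O6 drops to a single bond, giving `CC(C)=S` and, here, `OSc1c(F)c(F)c(F)c(F)c1F`. At the transition state the reacting atoms form a ring of five atoms.

The one change is the group on S1: pentafluorophenyl in `C[CH:4](C)[S:3][S@:1](=[O:6])c1c(F)c(F)c(F)c(F)c1F`, 2-chlorophenyl in `C[CH:4](C)[S:3][S@:1](=[O:6])c1ccccc1Cl`. The varied group sits directly on S1, an atom that loses a bond in this step. The other reacting atoms lie further off. What does this change do to the barrier? How far has each of the three bonds come at the transition state, and where does the step end?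

For the energies, unless the sentence names something else, read every energy as electronic energy at ωB97M-V/def2-TZVP on geometries from B3LYP-D3(BJ)/def2-SVP in the gas phase and every barrier as measured from the reactant at its lowest located minimum. Turning to the barrier, from the 2-chlorophenyl member to the pentafluorophenyl member the barrier in electronic energy above the reactant at its lowest located minimum at ωB97M-V/def2-TZVP//B3LYP-D3(BJ)/def2-SVP in the gas phase goes down by 1.2 kcal/mol, from 28.3 kcal/mol to 27.1 kcal/mol.

Now the two transition states, where by bond order is meant the Wiberg bond order in the IAO basis, by charge the IAO charge, at B3LYP-D3(BJ)/def2-SVP. The group stands on S1. The bond to ask about next is S3-S1, set beside H4-C4: S3-S1 and H4-C4 are about equally far along at the transition state of the pentafluorophenyl member. What of the new bond to hydrogen? Here H4-O6 and H4-C4 are about equally far along at the transition state of the pentafluorophenyl member. Turning to the other member, H4-O6, H4-C4 and S3-S1 are about equally far along at the transition state of the 2-chlorophenyl member. Where do these saddle points stand on the path? In the calculation, the transition state is central in both members.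

Next come the distances and the charges of the reacting atoms. Set side by side, the two members are about the same in the H4-O6 distance, the H4-C4 distance, the S3-S1 distance, the charge on H4, the charge on C4, the charge on S3 and the charge on O6, all at the transition state. What about S1 itself, the atom that bears the varied group? There the charge on S1 at the transition state of the 2-chlorophenyl member, 0.71 e, is more negative than that at the transition state of the pentafluorophenyl member, 0.74 e.

Where does the step end in each member? The separated products answer this: the reaction energy in electronic energy between the separate, relaxed molecules of the two sides at ωB97M-V/def2-TZVP//B3LYP-D3(BJ)/def2-SVP in the gas phase for the pentafluorophenyl member, 9.3 kcal/mol, is lower than that for the 2-chlorophenyl member, 14.9 kcal/mol. Returning to the barrier once more, the barrier in electronic energy above the reactant at its lowest located minimum at B3LYP-D3(BJ)/def2-SVP in the gas phase for the 2-chlorophenyl member, 16.4 kcal/mol, is higher than that for the pentafluorophenyl member, 15.3 kcal/mol.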